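Here is today's step, and I want you to read it straight from the drawing: `CCC[C:9]#[N+:1][S-:2].c1coc([CH:8]=[CH2:5])c1>>CCC[C:9]1=[N:1][S:2][C@@H:8](c2ccco2)[CH2:5]1`. What sits on the reacting atoms? On the left you have a chain of three atoms, C9, N1 and S2. C9 carries an unbranched propyl group, its one substituent, and is triple-bonded to N1. N1 bears a formal plus charge, and S2 at the end of the chain bears a formal minus charge and has no substituent. Your second molecule is a furan, a five-membered ring with one oxygen, carrying a vinyl group. Which vinyl carbon is which? C8 is the inner one: it bears one hydrogen and is attached to the ring carbon next to the ring oxygen. C5 is the methylene end, with two hydrogens. The step drawn here, read from left to right, is a 1,3-dipolar cycloaddition of a nitrile sulfide to an alkene. So which bonds change? Two bonds form: C9-C5 and S2-C8. Look at the pairing: the propyl-bearing carbon is joined to the methylene end, and the sulfur to the carbon that carries the furan ring. C5-C8 drops to a single bond, and C9-N1 goes from a triple bond to a double bond as drawn. And what do you get? The product holds a new five-membered ring, with sulfur and nitrogen bonded to each other in it. C9 now bears the propyl group and a double bond to N1, C5 is a methylene between C9 and C8, C8 is a stereocentre bearing S2, C5, the furan ring and one hydrogen, and the formal charges are gone.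

The geometries come from B3LYP-D3(BJ)/def2-SVP; the barriers, electronic energies in the gas phase, count from the separated molecules. At B3LYP/def2-SVP this step's barrier is 10.9 kcal/mol, at B3LYP-D3(BJ)/def2-SVP 2.0 kcal/mol: a move by -8.9 kcal/mol. For that change the class's median is -9.6 kcal/mol over 462 steps computed alike; eight of ten lie between -11.5 kcal/mol and -7.5 kcal/mol; this step lies inside that span. In eight of ten or more of these steps the class's median, added to the barrier at B3LYP/def2-SVP, gave the barrier at B3LYP-D3(BJ)/def2-SVP to within 2.1 kcal/mol: on a next step of the class computed alike allow for that much. For this step the sum is 1.3 kcal/mol and the barrier at B3LYP-D3(BJ)/def2-SVP 2.0 kcal/mol: 0.7 kcal/mol apart, within the allowance; taken as it is, the barrier at B3LYP/def2-SVP misses that at B3LYP-D3(BJ)/def2-SVP by 8.9 kcal/mol; this step is itself among the 462 steps counted.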